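`[Pd+:1]([c:6]1cn(c(=O)c(n1)Nc1c(cc(C)cc1C)C)C(CC)CC)(<-[OH:3][B-:5]1(OCCO1)[c:4]1ccc(cc1)F)<-[P:2](C(C)C)(C(C)C)C(C)C`

Bond forming: Pd1-C4. Bond breaking: C4-B5. Here is the whole step, worth reading slowly: `[Pd+:1]([c:6]1cn(c(=O)c(n1)Nc1c(cc(C)cc1C)C)C(CC)CC)(<-[OH:3][B-:5]1(OCCO1)[c:4]1ccc(cc1)F)<-[P:2](C(C)C)(C(C)C)C(C)C>>[Pd:1]([c:4]1ccc(cc1)F)([c:6]1nc(Nc2c(C)cc(C)cc2C)c(n(c1)C(CC)CC)=O)(<-[P:2](C(C)C)(C(C)C)C(C)C)<-[OH:3][B:5]1OCCO1`

The step is an aryl transfer from boron to palladium (a transmetalation). C4 leaves B5 for Pd1. On palladium I read the pyrazinone carbon C6 and the oxygen O3, whose other neighbour is boron. The phosphine is triisopropylphosphine, bound through P2. Boron B5 also carries both oxygens of the five-membered glycol ring. At the start C4 is bound to B5 and already reaches the fourth site on Pd1. Together, Pd1, O3, B5 and C4 make up a four-membered ring. The transferring group is a para-fluorophenyl ring. The pyrazinone carries a mesitylamino group, and its ring nitrogen holds a branched alkyl group. The source of both energies and geometries is a neural network potential, OrbMol v2.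

The forecaster, working from the drawing alone, took Pd1 as a hungry centre, its positive charge only partly balanced by the boronate, and saw C4 already leaning into the empty site opposite the phosphine, so that much of the reorganisation was paid for at the start. The step looked like a slide of C4 from boron to palladium through the four-membered ring, with the phosphine staying put. C6, a strong donor opposite O3, was thought to loosen the Pd1-O3 contact and help boron leave, while the para fluorine counted for little, its withdrawing and donating influences cancelling at the ipso carbon. The barrier was judged moderate, as the strained ring and the lost aryl-boron bond were offset by growing palladium-carbon bonding. The step looked clearly downhill, with charge separation collapsing in the gas phase, a strong palladium-aryl bond forming, and boron turning neutral and trigonal with help from oxygen donation. Against that stood the weaker neutral hydroxyl ligand and the cost of placing the aryl opposite phosphine. The saddle point was pictured as early to middling, with Pd1-C4 already near bonding and C4-B5 stretched only moderately.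

On to the calculation. The potential approximates ωB97M-V in def2-TZVPD. Geometry first. At the saddle point the four atoms on Pd1 pair off, C4 across from P2 and O3 across from C6. Now the two bonds that carry the step. Pd1-C4 stands at 2.15 Å at the saddle point, against 2.34 Å in the form it leaves and 2.05 Å in the form it reaches. In the form it leaves C4-B5 is 1.64 Å, at the saddle point 2.00 Å. Time to put the forecast beside those two lines. On the forming bond at the transition state the forecaster said 2.25 Å, which is 0.10 Å too long. The guess for the breaking bond at the saddle point, 1.85 Å, turned out 0.15 Å too short. Ring atoms next: the angle Pd1-C4-B5 moves from 86° in the form it leaves to 76° in the transition structure, and in the form it leaves Pd1-O3 is 2.13 Å, at the transition state 2.17 Å. The other contacts on the metal, in turn. Pd1-C6 is 1.98 Å at all three points. Pd1-P2 is 2.26 Å in the form it leaves, 2.32 Å at the saddle and 2.38 Å in the form it reaches. The angle P2-Pd1-C4 passes from 175° in the transition structure to 178° in the form it reaches.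

Energies last. Values are gas-phase electronic energy, counted from the starting form. The step has a barrier of 9.7 kcal/mol. A single starting conformer underlies the barrier. For the barrier the guess was 10.0 kcal/mol, 0.3 kcal/mol too high. The step ends 2.0 kcal/mol below its start. That leaves 11.7 kcal/mol for the reverse step. The guess for the end minus the start, -16.0 kcal/mol, lay 14.0 kcal/mol too low. This is one step of the cycle, from a complex taken as already formed.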